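`c1cc([C+]([CH:9]=[CH2:6])[CH:1]=[CH2:3])co1>>c1cc(C2=[CH:1][CH2:3][CH2:6][CH+:9]2)co1`

`Fc1ccc([C+]([CH:9]=[CH2:6])[CH:1]=[CH2:3])cc1>>Fc1ccc(C2=[CH:1][CH2:3][CH2:6][CH+:9]2)cc1`

Each of the two reactions drawn here, read from left to right, is a 4 pi electrocyclic ring closure of a pentadienyl cation.

The single change between the two structures is the ring carried by the central carbon of the cation: the 3-furyl member has a 3-furyl group there, and the 4-fluorophenyl member has a 4-fluorophenyl group. The 3-furyl group is a five-membered ring with one oxygen, attached through a carbon that is not bonded to the oxygen. The 4-fluorophenyl group is a benzene ring with fluorine opposite the point of attachment. In each reactant the positively charged central carbon also bears two vinyl arms, one with the double bond C1-C3 and one with the double bond C6-C9; C1 and C9 are the atoms bonded to the central carbon, and C3 and C6 are the methylene ends. In both members the new bond C6-C3 forms between these ends and closes the ring. C1-C3 drops to a single bond, and C6-C9 drops to a single bond. The changed group sits on the central carbon, which keeps its three neighbours; that carbon is next to C1 and C9, and one of these stands between it and each of C3 and C6. Each product is a cyclopentenyl cation, a five-membered carbon ring. In it the carbon bearing the group is double-bonded to C1, and C9 carries the positive charge.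

At 1.0 kcal/mol or less a gap counts as too close to call; both members' barriers are counted from the reactant at its lowest located minimum; the numbers compared are barriers at B3LYP-D3(BJ)/def2-SVP in the gas phase; both kinds of energy rest on the geometries computed at B3LYP-D3(BJ)/def2-SVP, and the harmonic frequencies are computed there too; 298.15 K and 1 atm, ideal gas, are the conditions of the free energies. The barriers in electronic energy are 16.1 kcal/mol for the 3-furyl member and 14.9 kcal/mol for the 4-fluorophenyl member, a gap of 1.2 kcal/mol with the 4-fluorophenyl member as the lower. In free energy the barrier is 16.0 kcal/mol for the 3-furyl member and 14.8 kcal/mol for the 4-fluorophenyl member: the two lie 1.2 kcal/mol apart, and the 4-fluorophenyl member has the lower barrier. Between electronic energy and free energy the two barriers move by -0.1 kcal/mol (the 3-furyl member) and -0.1 kcal/mol (the 4-fluorophenyl member); the gap, the 4-fluorophenyl member's barrier less the 3-furyl member's, stays at -1.2 kcal/mol: unchanged to the tenth. Taking the counted pairs of the class together, 72 pairs of 38 reactions, the median size of a barrier's move is 0.1 kcal/mol, that of a gap's move 0.2 kcal/mol; 0.8 kcal/mol or less is the move of eight gaps in ten; of the 61 pairs whose gap is called in electronic energy, the order in free energy is the same in 59, the reverse in none and too close to call in 2; this pair is among those counted. With a further pair of the class in view, the gap in electronic energy stands for the gap in free energy, give or take 0.8 kcal/mol in eight cases of ten; a single barrier moves no further here than a gap: 0.1 kcal/mol in the median against 0.2 kcal/mol; none of these numbers says how accurate the harmonic treatment is. Here the gap moves by 0.0 kcal/mol, which is within the allowance of 0.8 kcal/mol; the pair's order holds: the 4-fluorophenyl member has the lower barrier in electronic energy and in free energy.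

How often such an estimate holds was counted on some computed cases of the class; for further cases it may hold less often.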